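Notes to self, one step. The forecaster could see the structures, the bonds that change, the level and the medium, and it could see no number from the calculation. The step as it had it: `C(CO[C@](C[C@](C(O)=O)(O)NC([C@@H](N)[C@@H](C)O)=O)([NH2+:4]CCC)[O-:9])(F)(F)F.[O:6]=[c:8]1cccc[nH:3]1>>[OH:9][C@]([NH:4]CCC)(C[C@@](C(O)=O)(NC(=O)[C@@H](N)[C@@H](C)O)O)OCC(F)(F)F.c1cc[c:8]([n:3]c1)[OH:6]`.

Reading the left side, N4 carries H4 and a positive charge, and O9 carries a negative charge on the same carbon that bears N4. In the pyridone, N3 carries H3 and sits next to C8, which bears O6. On the right side, the former H3 sits on O9, the former H4 sits on O6, and N3 has no hydrogen. Two bonds form, O9-H3 and H4-O6, and two break, N4-H4 and N3-H3.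

The drawing shows a proton relay via 2-pyridone which converts a zwitterionic tetrahedral adduct into the neutral one.

The forecaster reasoned that separated charges should be poorly stabilised in the gas phase. It expected the reactant side to lie high for that reason. The forecaster reasoned that neutralising the charges should release a great deal of energy even after paying for what it mistook for the less favourable tautomer of the shuttle (in the gas phase the hydroxypyridine is in fact slightly more stable than the pyridone). It reasoned that the electronic hump should be low and that the cyclic arrangement should be preorganised. From that it guessed a value for the barrier.

For the lengths, the forecaster thought the trifluoroethoxy group would temper the basicity of O9 only slightly. It concluded that O9 should be the strongest base present. It expected the two transfers to be unequal at the transition state, with H3 in flight and H4 following as O6 grew electron-rich. It pictured N3-H3 clearly stretched beyond a normal length. It expected O9-H3 to be somewhat longer than that, for a transfer advanced but incomplete.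

OrbMol v2 (a neural network potential) yielded energies and structures.

For the numbers, gas-phase free energy (298 K and 1 atm, low modes after Grimme) is meant, counted from the path's first minimum; at the start of the path the molecules form one complex.

The step as drawn has a reaction energy of -1.4 kcal/mol between the path's two minima, the products lying together as one complex. At this level and between these minima, the step releases less energy than the forecaster expected. For the climb, the calculation yields a barrier that comes to 1.7 kcal/mol. The blind forecast of 2.5 kcal/mol for the barrier turned out 0.8 kcal/mol too high. A single arrangement and conformer of the partners was followed, and a lower one may exist.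

Now the geometry. Take H4, bound to N4 in the reactant, with N4-H4 at 1.05 Å at the start of the path. The saddle point shows N4-H4 measuring 1.11 Å in the transition structure. Its new partner O6 appears with an H4-O6 distance of 1.47 Å at the transition state, and the product has H4-O6 of length 1.00 Å at the end of the path.

The bond orders are of Wiberg's kind, taken from GFN2-xTB. Around H4 the saddle point has an N4-H4 bond order of 0.68 at the transition state and an H4-O6 bond order of 0.20. Beside that stands an O6-C8 bond order of 1.37.

Now H3, bound to N3 in the reactant, with N3-H3 at 1.05 Å at the path's start. The computed saddle point has an N3-H3 bond order of 0.36 in the transition structure and N3-H3 at 1.35 Å at the saddle. The forecast of 1.20 Å for N3-H3 ended up 0.15 Å too short. Comparing the two bonds that break, N3-H3 at the saddle point, 1.35 Å, is longer than N4-H4, 1.11 Å.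

That leaves the oxygen side of H3. The product has O9-H3 at 1.00 Å in the path's last minimum. The saddle point has an O9-H3 bond order of 0.50 at the transition state and O9-H3 at 1.15 Å at the saddle. The guess of 1.32 Å for O9-H3 lay 0.17 Å too long. The potential aims to copy ωB97M-V/def2-TZVPD. The energy of the saddle point was lowered by three tenths of a kcal/mol, a correction fitted to DFT on related steps. The drawing leaves out a hydrogen bond from a hydrogen on nitrogen of the substrate to O9, present at all three points. The drawing leaves out a hydrogen bond from a hydrogen on nitrogen of the substrate to a hydroxyl oxygen of the substrate, present at the start.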